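Student: When someone quotes the barrier of this rearrangement, which number do they mean?

Tutor: Look at the drawn structures to begin with. The reactant is `CO[C@@H:1]([CH:5]=[CH2:6])[O:9][C:3](N(C)C)=[CH2:7]`. C1 bears a methoxy group, the vinyl group made of C5 and C6, and the oxygen O9. O9 is bonded to C3, and C3 bears a dimethylamino group and the methylene end C7. In the product `CO/[CH:1]=[CH:5]/[CH2:6][CH2:7][C:3](N(C)C)=[O:9]`, C7-C6 forms and O9-C1 breaks. C3-O9 rises to a double bond, and so the product is an amide. C1-C5 rises to a double bond, C7-C3 drops to a single bond and C5-C6 drops to a single bond. The reacting atoms form a ring of six atoms at the transition state, and its shape is a boat.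

The forecaster reasoned that trading the enol-type carbon-oxygen bond and the amino-substituted double bond for an amide carbonyl, a new carbon-carbon single bond and a methoxy-bearing double bond should release energy. The forecaster thought that the dimethylamino group would make C7 nucleophilic, and that the methoxy group would steady positive character at C1. It reasoned that both effects should ease the rearrangement, while the boat shape was expected to cost extra through eclipsing.

Now the convention: barriers are counted from the reactant at its lowest located minimum; unless something else is named they are given in electronic energy, in the gas phase, at ωB97M-V/def2-TZVP//B3LYP-D3(BJ)/def2-SVP. For this saddle point the calculation gives a barrier in electronic energy above the reactant at its lowest located minimum at ωB97M-V/def2-TZVP//B3LYP-D3(BJ)/def2-SVP in the gas phase that comes to 23.4 kcal/mol. On that climb, the blind forecast of 25.0 kcal/mol for the barrier in electronic energy above the reactant at its lowest located minimum at ωB97M-V/def2-TZVP//B3LYP-D3(BJ)/def2-SVP in the gas phase came out 1.6 kcal/mol too high, which counts as a hit. The blind forecast of -22.0 kcal/mol for the reaction energy in electronic energy between the separate, relaxed molecules of the two sides at ωB97M-V/def2-TZVP//B3LYP-D3(BJ)/def2-SVP in the gas phase came out 9.6 kcal/mol too high.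

Next, the kind of energy. With zero-point energy, going from electronic energy to electronic energy with zero-point energy at B3LYP-D3(BJ)/def2-SVP in the gas phase lowers the barrier, counted from the reactant at its lowest located minimum, by 1.2 kcal/mol. For the enthalpy, going from electronic energy to enthalpy at B3LYP-D3(BJ)/def2-SVP in the gas phase lowers the barrier, counted from the reactant at its lowest located minimum, by 1.4 kcal/mol. The free energy of activation is the difference in free energy between the saddle point and the reactant, with thermal and entropy terms counted in. The harmonic treatment yields a barrier in free energy (harmonic, 1 atm) above the reactant at its lowest located minimum at ωB97M-V/def2-TZVP//B3LYP-D3(BJ)/def2-SVP in the gas phase that comes to 23.2 kcal/mol. With the low modes treated after Grimme one finds a barrier in free energy (low modes after Grimme, 1 atm) above the reactant at its lowest located minimum at ωB97M-V/def2-TZVP//B3LYP-D3(BJ)/def2-SVP in the gas phase that comes to 22.7 kcal/mol. At the other standard state stands a barrier in free energy (harmonic, 1 M) above the reactant at its lowest located minimum at ωB97M-V/def2-TZVP//B3LYP-D3(BJ)/def2-SVP in the gas phase that comes to 23.2 kcal/mol.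

Finally, the level of theory: keeping the structures of the saddle point and of the minima on both sides as B3LYP-D3(BJ)/def2-SVP gave them, the barrier in electronic energy above the reactant at its lowest located minimum in the gas phase is 16.5 kcal/mol at B3LYP-D3(BJ)/def2-SVP, 23.5 kcal/mol at ωB97X-D/def2-SVP, 22.5 kcal/mol at ωB97X-D/def2-TZVP and 23.4 kcal/mol at ωB97M-V/def2-TZVP. Against the geometry's own level, in electronic energy in the gas phase, the change from B3LYP-D3(BJ)/def2-SVP to ωB97X-D/def2-SVP//B3LYP-D3(BJ)/def2-SVP raises the barrier, counted from the reactant at its lowest located minimum, by 7.0 kcal/mol. With the other basis, in electronic energy in the gas phase, the change from B3LYP-D3(BJ)/def2-SVP to ωB97X-D/def2-TZVP//B3LYP-D3(BJ)/def2-SVP raises the barrier, counted from the reactant at its lowest located minimum, by 6.1 kcal/mol.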